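The structures as drawn already narrow the question. The diene `CO[C:2]([CH:7]=[CH2:6])=[CH2:9]` carries a methoxy group on C2, the atom that also bears the methylene end C9 and the vinyl arm C7 and C6. Its partner `C[N:4]=[O:5]` is a nitroso compound with a methyl group on N4, and O5 is attached to N4 alone.

Two bonds form on every path, one at each diene terminus, and the fork lies in which terminus meets which nitroso atom. In the para pairing C6-N4 and C9-O5 form, giving `CO[C:2]1=[CH:7][CH2:6][N:4](C)[O:5][CH2:9]1`. In the meta pairing C9-N4 and C6-O5 form, giving `CO[C:2]1=[CH:7][CH2:6][O:5][N:4](C)[CH2:9]1`. Each pairing goes by two names, exo and endo, with the same bonds and the same product. That makes four paths: exo para, exo meta, endo meta and endo para. In all four the reacting atoms form a ring of six atoms at the transition state. In the product C2-C7 has risen to a double bond, while C6-C7, C2-C9 and N4-O5 have dropped to single bonds.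

The forecaster reasoned that the methoxy group on C2 would push the largest share of the filled diene orbital onto C9. It reasoned that nitrogen would carry the larger share of the empty orbital of the nitroso group. The forecaster expected that C9 with N4 and C6 with O5 would be the best matched pairing, and that the para pairing would be a mismatch with a raised barrier. The forecaster expected that endo would lie below exo for both pairings. It judged that orbital matching would count for more than the orientation of a small methyl group. The forecaster expected that the barriers would rise in the order endo meta, exo meta, endo para, exo para.

What follows is electronic energy at ωB97M-V/def2-TZVP on geometries from B3LYP-D3(BJ)/def2-SVP in the gas phase wherever nothing else is named, with each barrier counted from the separated molecules. The blind forecast that the barriers would rise in the order the endo meta path, the exo meta path, the endo para path and the exo para path does not hold: in rising order of the barrier in electronic energy above the separated molecules at ωB97M-V/def2-TZVP//B3LYP-D3(BJ)/def2-SVP in the gas phase: the endo meta path, 15.1 kcal/mol, and the endo para path, 15.1 kcal/mol, about the same; the exo meta path, 23.6 kcal/mol, and the exo para path, 24.3 kcal/mol, about the same.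

For the two endo paths, the barrier in electronic energy above the separated molecules at ωB97M-V/def2-TZVP//B3LYP-D3(BJ)/def2-SVP in the gas phase of the endo para path and that of the endo meta path lie 0.0 kcal/mol apart, which counts as about the same. The endo meta path and the endo para path lie too close to name a winner. The exo paths enter the comparison next. Set against the endo meta path, the barrier in electronic energy above the separated molecules at ωB97M-V/def2-TZVP//B3LYP-D3(BJ)/def2-SVP in the gas phase of the exo meta path lies 8.5 kcal/mol above that of the endo meta path. In the same comparison, the barrier in electronic energy above the separated molecules at ωB97M-V/def2-TZVP//B3LYP-D3(BJ)/def2-SVP in the gas phase of the exo para path lies 9.2 kcal/mol above that of the endo meta path. The four paths span a range of 9.2 kcal/mol between the lowest and the highest value of the barrier in electronic energy above the separated molecules at ωB97M-V/def2-TZVP//B3LYP-D3(BJ)/def2-SVP in the gas phase in the series. Turning from the barriers to the products, in rising order of the reaction energy in electronic energy between the separate, relaxed molecules of the two sides at ωB97M-V/def2-TZVP//B3LYP-D3(BJ)/def2-SVP in the gas phase: the endo meta path, -35.2 kcal/mol, and the exo meta path, -35.2 kcal/mol, and the endo para path, -34.9 kcal/mol, and the exo para path, -34.9 kcal/mol, about the same.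

What, then, distinguishes the four saddle points? The charges are IAO charges and the bond orders are of Wiberg's kind, in the IAO basis, at B3LYP-D3(BJ)/def2-SVP. Take the meta pairing, where the new bonds are C9-N4 and C6-O5. The computed geometry has C9-N4 at 1.90 Å and C6-O5 at 2.61 Å at the transition state of the endo meta path. At the transition state of the endo meta path, C6-O5 is less advanced than C9-N4, and the transition state of the endo meta path is early. Its exo counterpart shows C9-N4 at 1.89 Å and C6-O5 at 2.26 Å at the transition state of the exo meta path. Here at the transition state of the exo meta path, C9-N4 is further along than C6-O5, and the transition state of the exo meta path is central.

The para pairing puts the new bonds at C6-N4 and C9-O5. The optimised structure on the endo side has C6-N4 at 1.90 Å and C9-O5 at 2.66 Å at the transition state of the endo para path. At the transition state of the endo para path, C6-N4 is further along than C9-O5, and the transition state of the endo para path is early. On the exo side the structure has C6-N4 at 1.88 Å and C9-O5 at 2.33 Å at the transition state of the exo para path. Again at the transition state of the exo para path, C6-N4 is further along than C9-O5, and the transition state of the exo para path is early.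

The two nitroso atoms remain to be compared across the paths. For oxygen, in rising order of the charge on O5 at the transition state: the endo meta path, -0.36 e, and the exo meta path, -0.35 e, about the same; the endo para path, -0.32 e, and the exo para path, -0.30 e, about the same. Turning to nitrogen, in rising order of the charge on N4 at the transition state: the exo meta path, 0.03 e; the exo para path, 0.07 e, and the endo meta path, 0.08 e, about the same; the endo para path, 0.11 e.

Does the charge on N4 at the transition state go along with the barrier here?

Among the four paths, in every pair that differs in both, the lower barrier in electronic energy above the separated molecules at ωB97M-V/def2-TZVP//B3LYP-D3(BJ)/def2-SVP in the gas phase goes with the more positive charge on N4 at the transition state; in one further pair the barrier differs though that charge does not.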